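The bonds to be made and broken in `O=[N+]([O-])c1ccc([C:3]#[CH:2])cc1.C[B:8](C)[Cl:4]>>C[B:8](C)/[C:3](c1ccc([N+](=O)[O-])cc1)=[CH:2]\[Cl:4]` are these: C3-B8 and C2-Cl4 form, and B8-Cl4 breaks. The triple bond C3-C2 is drawn double in the product. As drawn, from left to right, this step is a haloboration of an alkyne, boron and the halogen adding to one side over four centres. Of the two molecules, partner A is `[CH:2]#[C:3]c1ccc([N+](=O)[O-])cc1`, which bears C2 and C3, and partner B is `C[B:8](C)[Cl:4]`, which bears Cl4 and B8.

Before trusting the drawing, a sceptic reads what sits on the reacting atoms. C3 carries a benzene ring with a nitro group in the para position, C2 carries a hydrogen, and B8 carries two methyl groups beside Cl4. The arrow alone leaves much open. Does the chlorine leave boron on its own, or does it cross to C2 while boron attaches to C3? Is there an intermediate on the way? How far has each bond come at the saddle point?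

Start with the geometry, the plainest thing to check. The optimised saddle point has C3-B8 at 1.76 Å and C2-Cl4 at 2.36 Å and B8-Cl4 at 2.02 Å at the transition state. The yardsticks at the ends of the path are B8-Cl4 at 1.79 Å at the reactant end of the path, then C3-B8 at 1.59 Å at the product end of the path and C2-Cl4 at 1.75 Å.

Lengths alone leave the progress of each bond open, and a scale is needed. For that scale, bond orders are Wiberg bond orders in the IAO basis and charges are IAO charges, at B3LYP-D3(BJ)/def2-SVP. In the calculation, C3-B8 stands at 58% of its change in bond order at the transition state, while C2-Cl4 stands at 30% of its change in bond order and B8-Cl4 stands at 41% of its change in bond order. Which of the two new bonds has come further? C3-B8 is further along than C2-Cl4 at the transition state, because the bond order of C3-B8 at the transition state, 0.55, is larger than that of C2-Cl4, 0.31.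

And what of the chlorine, caught between its old partner and its new one? Along the path C2-Cl4 and B8-Cl4 change together. Does the path pause anywhere? The path runs in one stage, with a synchronicity of 0.82 at the transition state. Where does the saddle point lie between the two ends? The transition state is central, and on average the three forming and breaking bonds stand at 43% of their change in bond order at the transition state.

Only now can energies be asked about, and their terms need stating: here the level is ωB97M-V/def2-TZVP//B3LYP-D3(BJ)/def2-SVP in the gas phase, energies are told in free energy (low modes after Grimme, 1 M) and a barrier is measured from the complex of the two partners, save where something else is named. How high is the climb? The calculation gives a barrier that comes to 28.1 kcal/mol in free energy (low modes after Grimme, 1 M) above the complex of the two partners at ωB97M-V/def2-TZVP//B3LYP-D3(BJ)/def2-SVP in the gas phase.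

What does it cost to bend each molecule into its saddle-point shape? The electronic distortion energy of partner A at B3LYP-D3(BJ)/def2-SVP in the gas phase, 14.0 kcal/mol, is smaller than that of partner B, 24.6 kcal/mol. What comes back from the contact between them? Against those costs stands an electronic interaction energy of -19.0 kcal/mol between the two distorted partners at the transition state at B3LYP-D3(BJ)/def2-SVP in the gas phase.

Where does the step end? The path closes with a -2.6 kcal/mol reaction energy in free energy (low modes after Grimme, 1 M) between the minima at the two ends of the path at ωB97M-V/def2-TZVP//B3LYP-D3(BJ)/def2-SVP in the gas phase.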